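Start with what is drawn. In `COC(=O)C[N+:9](=[CH2:7])[O-:1]` the carbon C7 is an unsubstituted methylene end, doubly bonded to N9. N9 carries the oxide oxygen O1 and a methylene group that leads to a methyl ester. In `C[C:6]([N+](=O)[O-])=[CH2:4]` C4 is again a bare methylene end, while C6 holds a methyl group and a nitro group.

What has to happen? The product `COC(=O)C[N:9]1[CH2:7][CH2:4][C@:6](C)([N+](=O)[O-])[O:1]1` is a saturated ring of five atoms. C7-C4 forms and O1-C6 forms, C7-N9 drops to a single bond, and C4-C6 drops to a single bond. The reacting atoms form a ring of five at the saddle point, and its shape is endo.

How high would one set the climb from the structures alone? The forecaster reasoned that the nitro group should bring the empty orbital of the alkene within reach of the filled orbital of its partner. It expected this to ease the addition. The forecaster thought that O1 would pay something for approaching a carbon that already bears two groups.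

And the energy of the whole reaction? The forecaster reasoned that two pi bonds would be traded for two sigma bonds. It expected the quaternary carbon and the nitrogen-oxygen link in the ring to take back part of the gain.

An energy needs its convention: the level is ωB97M-V/def2-TZVP//B3LYP-D3(BJ)/def2-SVP in the gas phase and the energies are given in electronic energy, unless something else is named; a barrier is counted from the separated molecules. For this saddle point the calculation gives a barrier in electronic energy above the separated molecules at ωB97M-V/def2-TZVP//B3LYP-D3(BJ)/def2-SVP in the gas phase that comes to 3.0 kcal/mol. On the height of the climb, the blind forecast of 14.0 kcal/mol for the barrier in electronic energy above the separated molecules at ωB97M-V/def2-TZVP//B3LYP-D3(BJ)/def2-SVP in the gas phase was 11.0 kcal/mol too high. The ring closure comes with a reaction energy in electronic energy between the separate, relaxed molecules of the two sides at ωB97M-V/def2-TZVP//B3LYP-D3(BJ)/def2-SVP in the gas phase that comes to -43.1 kcal/mol. The blind forecast of -28.0 kcal/mol for the reaction energy in electronic energy between the separate, relaxed molecules of the two sides at ωB97M-V/def2-TZVP//B3LYP-D3(BJ)/def2-SVP in the gas phase was 15.1 kcal/mol too high.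

From where else can the count start? The two partners form a complex on their way to the saddle point, and from there one finds a barrier in electronic energy above the complex of the two partners at ωB97M-V/def2-TZVP//B3LYP-D3(BJ)/def2-SVP in the gas phase that comes to 12.4 kcal/mol. At the level of the geometry itself, counted from the complex of the two partners the barrier in electronic energy at B3LYP-D3(BJ)/def2-SVP in the gas phase is 12.8 kcal/mol higher than counted from the separated molecules. The depth of the complex is no sharp number here: in a double-zeta basis close partners borrow each other's basis functions, and that lowers both the complex and the transition state by a few kcal/mol against the separated molecules.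

What do other levels make of the same geometries? Side by side, with the saddle point and the minima on both sides kept as optimised at B3LYP-D3(BJ)/def2-SVP, the barrier in electronic energy above the separated molecules in the gas phase comes to -4.9 kcal/mol at B3LYP-D3(BJ)/def2-SVP, 2.3 kcal/mol at B3LYP-D3(BJ)/def2-TZVP, 3.0 kcal/mol at M06-2X/def2-TZVP, -1.4 kcal/mol at ωB97X-D/def2-SVP and 3.0 kcal/mol at ωB97M-V/def2-TZVP. Against the geometry's own level each has its shift. With the other functional in the same basis, going from B3LYP-D3(BJ)/def2-SVP to ωB97X-D/def2-SVP//B3LYP-D3(BJ)/def2-SVP, in electronic energy in the gas phase, raises the barrier, counted from the separated molecules, by 3.4 kcal/mol. For the same functional, going from B3LYP-D3(BJ)/def2-SVP to B3LYP-D3(BJ)/def2-TZVP//B3LYP-D3(BJ)/def2-SVP, in electronic energy in the gas phase, raises the barrier, counted from the separated molecules, by 7.2 kcal/mol. Finally, going from B3LYP-D3(BJ)/def2-SVP to M06-2X/def2-TZVP//B3LYP-D3(BJ)/def2-SVP, in electronic energy in the gas phase, raises the barrier, counted from the separated molecules, by 7.8 kcal/mol.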